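Amino group on a carbonyl carbon in one molecule, amino group on the oxygen that carries a vinyl group in the other: `N[CH:8]=[O:2].C=[CH:3][O:9]N>>C=[CH:3][O:2][C@H:8](N)[O:9]N`. In this step, as in every member of its class, two carbon-oxygen bonds form, a carbon-oxygen bond breaks and a carbon-oxygen double bond becomes a single bond; the members are steps that start from two molecules, all from a public data set and recomputed here. For the class it counts which bonds change and which of them share an atom, nothing else in the molecules; no member has more than 10 non-hydrogen atoms. The carbonyl molecule is formamide: C8 bears a hydrogen and an amino group and is double-bonded to O2. In the other molecule C3 is the inner carbon of the vinyl group, with one hydrogen on it and a double bond to the methylene end. C3 is singly bonded to O9, and O9 carries the amino group on its other side. Neither molecule has a ring, and no atom carries a formal charge. Four atoms react, two from each molecule. C3-O9 breaks, and O9-C8 forms. In the same step C3-O2 forms, and C8-O2 drops to a single bond. At the saddle point the reacting atoms form a ring of four atoms. In the product C8 is a stereocentre bearing a hydrogen, its amino group, O2 and O9. O2 is the new link from C8 to the vinyl carbon C3, and C3 now bears O2 in place of O9. Gas phase, electronic energies, barriers from the separated molecules; the geometries come from B3LYP-D3(BJ)/def2-SVP. 65.3 kcal/mol at M06-2X/def2-TZVP, 63.9 kcal/mol at ωB97M-V/def2-TZVP: this step's barrier moves by -1.4 kcal/mol between the two. Eight of ten of the 102 steps of its class computed alike show a move between -3.4 kcal/mol and -1.1 kcal/mol, with a median of -2.1 kcal/mol: this step lies inside that span. For a next step of this class computed alike, add the class's median to its barrier at M06-2X/def2-TZVP and allow 1.3 kcal/mol either way for the barrier at ωB97M-V/def2-TZVP: of the steps counted, eight of ten or more bear that out. With nothing added this step's barriers at M06-2X/def2-TZVP and at ωB97M-V/def2-TZVP lie 1.4 kcal/mol apart; once the median is added the distance is 0.7 kcal/mol (the sum: 63.2 kcal/mol): within the allowance. This step is one of the 102 steps counted.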